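I take the bonds in `Cc1c(C(=O)O)sc2c([C:6]#[CH:4])csc12.COc1ccc([N:3]=[N+:2]=[N-:1])cc1>>COc1ccc(-[n:3]2[c:6](-c3csc4c(C)c(C(=O)O)sc34)[cH:4][n:1][n:2]2)cc1`: C4-N1 forms and C6-N3 forms. I find no bond that breaks in this drawing. Now the atoms. C4 is the terminal alkyne carbon and carries the hydrogen. C6 is the inner alkyne carbon, and it is joined to the ring system of the substrate. C4-C6 is drawn as the triple bond. N3 carries the anisyl ring, N2 is the centre of the azide, and N1 is its terminal nitrogen. N2 bears the formal plus charge and N1 the formal minus. Each of N3-N2 and N2-N1 is drawn double in the azide.

I look at the groups next. The substrate has two fused five-membered rings, each with a sulfur. The methyl and the carboxylic acid sit on the ring that does not bear the alkyne. Neither touches a reacting atom. On the anisyl ring, the methoxy group stands opposite N3.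

The alkyne has two different ends, and the azide has two different ends. The drawing pairs C4 with N1 and C6 with N3. The reaction is a cycloaddition of an azide to a terminal alkyne that gives the 1,5-triazole. The product holds a five-membered ring. In it the anisyl ring and the fused rings stand on neighbouring atoms, N3 and C6.

I now list what I must find out. How long are C4-N1 and C6-N3 in the transition structure? Which of the two is the shorter? How much bond does each carry there? What do C4-C6, N3-N2 and N2-N1 look like in that same picture? Behind coordinates and energies stands the neural network potential OrbMol v2. The potential was fitted to ωB97M-V/def2-TZVPD. Energies and geometries both include a correction from a small network trained on related steps at the potential's target DFT level.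

I begin with the distances. C6-N3 in the transition structure, 2.19 Å, is longer than C4-N1, 2.06 Å. Beside them I set a C4-N1 distance of 1.36 Å at the path's end, and a C6-N3 distance of 1.36 Å at the end of the path.

I need bond orders now, and GFN2-xTB provided the Wiberg bond orders and the charges. The two new bonds show a C4-N1 bond order of 0.33 at the saddle and a C6-N3 bond order of 0.22. What about the alkyne? The saddle point has a C4-C6 bond order of 2.51. And the azide? Its two bonds show an N3-N2 bond order of 1.44 and an N2-N1 bond order of 2.05.

I turn to the energy. How high is the saddle point? For what comes now, numbers mean gas-phase electronic energy, counted from the partners' complex. This step needs a 26.8 kcal/mol barrier. Where does the step come out? It closes with an energy of reaction of -62.2 kcal/mol, from start to end of the path. Just one starting conformer and arrangement of the partners was followed.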